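What do I actually quote as the barrier for this step, when one saddle point seems to carry so many numbers?

Start with the step as drawn: `COc1cn[nH:3][c:4](=[O:5])c1.[OH2:8]>>COc1cn[n:3][c:4]([OH:5])c1.[OH2:8]`. The ring has six atoms, two of them neighbouring nitrogens, and a methoxy group sits on one ring carbon. N3 carries H3, and its ring neighbour C4 carries O5 as a carbonyl oxygen. The methoxy carbon lies two ring atoms along from C4. The second molecule is water, with O8 and H8 in it. As drawn, from left to right, this step is a tautomerisation by a 1,3-proton shift over one relay molecule. Now read the drawing bond by bond: H3-N3 breaks, O8-H8 breaks, H3-O8 forms, O5-H8 forms, and C4-O5 drops to a single bond. The water hands one hydrogen to O5, takes another from N3, and comes out as water again.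

Two questions stand open. How high is the saddle point of this relay above the separated molecules? And how far does that height move when the kind of energy or the level of theory changes?

Begin with the bare number. What follows is electronic energy at ωB97M-V/def2-TZVP on geometries from B3LYP-D3(BJ)/ma-def2-SVP (with p functions on hydrogen) in a conductor-like polarizable continuum model of water wherever nothing else is named, with each barrier counted from the separated molecules; the geometries were optimised in that medium too. The saddle point of this step has a barrier above the separated molecules, in electronic energy at ωB97M-V/def2-TZVP//B3LYP-D3(BJ)/ma-def2-SVP (with p functions on hydrogen) in a conductor-like polarizable continuum model of water that comes to 14.0 kcal/mol.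

Now go through the kinds of energy one at a time, on the same structures. Zero-point energy comes in next, with a barrier above the separated molecules, in electronic energy with zero-point energy at ωB97M-V/def2-TZVP//B3LYP-D3(BJ)/ma-def2-SVP (with p functions on hydrogen) in a conductor-like polarizable continuum model of water that comes to 11.6 kcal/mol. Enthalpy is the next rung, and it brings a barrier above the separated molecules, in enthalpy at ωB97M-V/def2-TZVP//B3LYP-D3(BJ)/ma-def2-SVP (with p functions on hydrogen) in a conductor-like polarizable continuum model of water that comes to 10.3 kcal/mol. Free energy follows, where the calculation finds a barrier above the separated molecules, in free energy (harmonic, 1 atm) at ωB97M-V/def2-TZVP//B3LYP-D3(BJ)/ma-def2-SVP (with p functions on hydrogen) in a conductor-like polarizable continuum model of water that comes to 21.4 kcal/mol.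

One more choice sits inside free energy. The treatment of low modes after Grimme gives each vibration an entropy between that of a harmonic oscillator and that of a free rotor, closer to the rotor the softer the vibration, while zero-point energy and enthalpy stay harmonic. With that treatment the step has a barrier above the separated molecules, in free energy (low modes after Grimme, 1 atm) at ωB97M-V/def2-TZVP//B3LYP-D3(BJ)/ma-def2-SVP (with p functions on hydrogen) in a conductor-like polarizable continuum model of water that comes to 21.6 kcal/mol.

The remaining choice is the standard state. Harmonic modes then give a barrier above the separated molecules, in free energy (harmonic, 1 M) at ωB97M-V/def2-TZVP//B3LYP-D3(BJ)/ma-def2-SVP (with p functions on hydrogen) in a conductor-like polarizable continuum model of water that comes to 19.5 kcal/mol. The low modes after Grimme, in that same standard state, give a barrier above the separated molecules, in free energy (low modes after Grimme, 1 M) at ωB97M-V/def2-TZVP//B3LYP-D3(BJ)/ma-def2-SVP (with p functions on hydrogen) in a conductor-like polarizable continuum model of water that comes to 19.7 kcal/mol.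

Now turn to the level of theory, keeping the geometries as they are. Level after level on the same structures (the saddle point and the minima on both sides, from B3LYP-D3(BJ)/ma-def2-SVP (with p functions on hydrogen)), the barrier in electronic energy above the separated molecules in a conductor-like polarizable continuum model of water reads 12.8 kcal/mol at B3LYP-D3(BJ)/ma-def2-SVP (with p functions on hydrogen), 12.6 kcal/mol at M06-2X/def2-TZVP, 11.2 kcal/mol at PBE0-D3(BJ)/def2-TZVP and 14.0 kcal/mol at ωB97M-V/def2-TZVP.

Where does the step lead? The path closes with a reaction energy between the minima at the two ends of the path, in electronic energy at B3LYP-D3(BJ)/ma-def2-SVP (with p functions on hydrogen) in a conductor-like polarizable continuum model of water that comes to 9.1 kcal/mol. The step also has a reaction energy between the minima at the two ends of the path, in electronic energy at ωB97M-V/def2-TZVP//B3LYP-D3(BJ)/ma-def2-SVP (with p functions on hydrogen) in a conductor-like polarizable continuum model of water that comes to 7.4 kcal/mol.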